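Which bonds have to be made and broken in `Clc1ccccc1[C:9]1=[CH:8][CH2:4][C:5](=[O:2])[CH2:7]1>>[O+:2]#[C-:5].Clc1ccccc1[C:9]([CH:8]=[CH2:4])=[CH2:7]`?

As drawn, from left to right, this step is a cheletropic loss of carbon monoxide from a cyclic ketone to a diene.

The two bonds that break are C4-C5 and C7-C5, the links from the carbonyl carbon C5 to its two neighbours in the ring. No pair of atoms that stands apart in the reactant is bonded in the products.

What are the molecules on the two sides? The reactant is a ketone with a five-membered ring, and that ring also holds one carbon-carbon double bond. The products are carbon monoxide and an open-chain diene of four carbons, with a chlorophenyl group on one inner carbon.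

What becomes of the bonds between the remaining atoms? C4-C8 rises to a double bond, and C9-C7 rises to a double bond. C8-C9 drops to a single bond. C5-O2, drawn double in the ketone, is drawn triple in carbon monoxide, with a formal negative charge on C5 and a formal positive charge on O2.

What sits at the reacting atoms? C4 and C7 each carry two hydrogens and are the methylene ends of the diene. C8 carries one hydrogen. C9 bears the chlorophenyl group, whose chlorine stands on the ring carbon next to the point of attachment.

The energies are electronic, in the gas phase; each reaction energy is taken between the separate, relaxed molecules of the two sides; one set of geometries, optimised at B3LYP-D3(BJ)/def2-SVP, serves both levels.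

This step's reaction energy reads 28.2 kcal/mol at B3LYP/def2-SVP and 30.6 kcal/mol at B3LYP-D3(BJ)/def2-SVP, a shift of +2.4 kcal/mol.

Among the 454 steps counted for this class, the shift has its median at +3.7 kcal/mol; +2.7 kcal/mol to +4.2 kcal/mol holds eight of ten; this step, one of those counted, lies under that span.

For a further step in this class, the class's rule gives that step's reaction energy at B3LYP-D3(BJ)/def2-SVP as the one at B3LYP/def2-SVP plus 3.7 kcal/mol, with a margin of 1.0 kcal/mol (how far that span reaches from its median); the margin tells how well the one level can stand in for the other in this class, not how accurate either is.

This step by the rule: 28.2 kcal/mol plus 3.7 kcal/mol comes to 31.9 kcal/mol, against 30.6 kcal/mol at B3LYP-D3(BJ)/def2-SVP, 1.3 kcal/mol away, outside the margin. On the same geometries the more reliable ωB97M-V/def2-TZVP gives this step a reaction energy of +25.1 kcal/mol.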